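One atom separates these two reactions: the chlorine on the end carbon of the diene is swapped for a fluorine, and everything else stays as drawn. The chloro member runs as `Cl/[CH:9]=[CH:6]/[CH:5]=[CH2:3].Fc1cccc(C[CH:1]=[O:2])c1>>Fc1cccc(C[C@H:1]2[CH2:3][CH:5]=[CH:6][C@H:9](Cl)[O:2]2)c1`. The fluoro member starts from the diene `C=C/C=C/F` and meets the same aldehyde, `O=CCc1cccc(F)c1`. The fluorine on the benzene ring of that aldehyde is present in both reactions and plays no part in the swap.

Reading the drawing as a bench chemist does, C3-C1 forms at the methylene end of the diene and C9-O2 forms at the halogen end, so a ring of six atoms closes with O2 in it. The carbonyl bond C1-O2 drops to a single bond, C3-C5 and C6-C9 drop to single bonds, and C5-C6 rises to a double bond. The swapped halogen therefore sits directly on C9, an atom that gains a bond in this step.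

That leaves some plain questions. How high is the barrier with each halogen? Does the swap show up in C9-O2, at the atom carrying the halogen, or at C3-C1, on the other end of the diene? Where does each reaction finish?

For the energies, the level is ωB97M-V/def2-TZVP//B3LYP-D3(BJ)/def2-SVP in the gas phase, the energies are given in electronic energy and a barrier is counted from the separated molecules, unless something else is named. On the barrier itself, going from the chloro member to the fluoro member lowers the barrier in electronic energy above the separated molecules at ωB97M-V/def2-TZVP//B3LYP-D3(BJ)/def2-SVP in the gas phase by 2.1 kcal/mol, from 23.1 kcal/mol to 21.0 kcal/mol.

Now to the two transition states, where bond orders are Wiberg bond orders in the IAO basis and charges are IAO charges, at B3LYP-D3(BJ)/def2-SVP. Start at the halogen's own carbon: what happens to C9-O2 across the pair? In the calculation, the two members are about the same in the C9-O2 distance, the charge on C3, the charge on C1 and the charge on O2, all at the transition state. The other new bond is C3-C1, and here C3-C1 at the transition state of the fluoro member, 2.06 Å, is longer than that bond at the transition state of the chloro member, 2.01 Å. What charge does C9 itself carry? On that carbon, the charge on C9 at the transition state of the chloro member, -0.01 e, is more negative than that at the transition state of the fluoro member, 0.30 e.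

Which new bond has come further in each member? For the first of the pair, C3-C1 is further along than C9-O2 at the transition state of the chloro member, and at the transition state of the fluoro member, C3-C1 is further along than C9-O2. Seen along the whole path, the transition state of the chloro member is central, whereas the transition state of the fluoro member is early.

Both products carry the halogen on C9, beside the ring oxygen O2. Setting those two finishing points side by side, the reaction energy in electronic energy between the separate, relaxed molecules of the two sides at ωB97M-V/def2-TZVP//B3LYP-D3(BJ)/def2-SVP in the gas phase for the fluoro member, -37.7 kcal/mol, is lower than that for the chloro member, -33.5 kcal/mol. Finally, with the barriers compared once more, the barrier in electronic energy above the separated molecules at B3LYP-D3(BJ)/def2-SVP in the gas phase for the chloro member, 17.1 kcal/mol, is higher than that for the fluoro member, 14.9 kcal/mol.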